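Notes to self on this step. At the reactant end there are two separate molecules: the azide `C=CCN=[N+]=[N-]` and the alkene `COC(=O)OC=C(C)C`. With labels on the reacting atoms, the whole reaction is `C=CC[N:7]=[N+:1]=[N-:4].COC(=O)O[CH:6]=[C:2](C)C>>C=CC[N:7]1[N:1]=[N:4][C:2](C)(C)[C@H:6]1OC(=O)OC`. As drawn, from left to right, this step is a 1,3-dipolar cycloaddition of an azide to an alkene.

Reading the structures, the azide is a chain of three nitrogens. N7 carries the carbon chain with its terminal double bond, N1 in the middle has the formal plus charge, and N4 at the end has the formal minus charge. In the alkene, C6 carries one hydrogen and the oxygen of the carbonate group, while C2 carries two methyl groups.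

Now across the arrow. The product is `C=CC[N:7]1[N:1]=[N:4][C:2](C)(C)[C@H:6]1OC(=O)OC`. Two bonds form, N7-C6 and N4-C2, so the two ends of the nitrogen chain get tied to the two alkene carbons and a ring closes. That ring has five members: N7, N1, N4, C2 and C6. The C6-C2 double bond drops to a single bond, and N7-N1 drops to a single bond. In the drawn product, N1 and N4 are joined by a double bond, C2 holds both methyl groups next to N4, and C6 holds the carbonate oxygen next to N7. The chain on N7 keeps its terminal double bond as drawn, and the carbonate group is drawn alike on both sides.

Conventions for these notes: unless something else is named, barriers are counted from the complex of the two partners and given in electronic energy, in the gas phase, at B3LYP-D3(BJ)/def2-SVP. Also, the bond orders are of Wiberg's kind, in the IAO basis.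

The pairs to watch are N7 with C6 and N4 with C2. In the calculation, at 3% of the stretch of the path in which the bonds change, the electronic energy at B3LYP-D3(BJ)/def2-SVP in the gas phase is 11.2 kcal/mol above the complex of the two partners, with N7-C6 at 2.48 Å (bond order 0.06), N4-C2 at 2.55 Å (0.06).

Where does the transition state lie? The transition state is reached at 40% of the stretch of the path in which the bonds change.

How high does that saddle point stand? The climb to it comes out as a barrier of 19.7 kcal/mol above the complex of the two partners, in electronic energy at B3LYP-D3(BJ)/def2-SVP in the gas phase. Beside it stands a barrier of 24.0 kcal/mol above the complex of the two partners, in electronic energy at ωB97M-V/def2-TZVP//B3LYP-D3(BJ)/def2-SVP in the gas phase.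

How far have the two forming bonds come at the saddle point? The two forming bonds have made 34% of their change in bond order at the transition state, on average: by that measure (under 40% early, over 60% late) it is early; where it lies on the way, in per cent of the stretch, is another measure.

The path runs in one stage.

Back to the same two pairs, N7 with C6 and N4 with C2. On the computed path, at 50% of the stretch of the path in which the bonds change, the electronic energy at B3LYP-D3(BJ)/def2-SVP in the gas phase is 18.7 kcal/mol above the complex of the two partners, with N7-C6 at 2.08 Å (bond order 0.42), N4-C2 at 1.99 Å (0.50).

From the point at 50% of that stretch the energy has 43.9 kcal/mol yet to fall to the minimum at the product end of the path. The step as a whole comes out with a -25.2 kcal/mol reaction energy between the minima at the two ends of the path, in electronic energy at B3LYP-D3(BJ)/def2-SVP in the gas phase.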